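We start with what the forecaster had on the board: the structures, the bonds that change, the level and the medium. What it could not see is any number of the calculation, whether an energy, a length or a bond order. We write the step out, so that we all read the same atoms: `C[Si](C)(C)C[C:8]([CH:4]=[CH2:7])=[CH2:3].N#C[C:2]#[CH:1]>>C[Si](C)(C)C[C:8]1=[CH:4][CH2:7][CH:1]=[C:2](C#N)[CH2:3]1`. The step drawn here, read from left to right, is a Diels-Alder reaction with an alkyne as the dienophile. Partner A is `[CH2:7]=[CH:4][C:8](=[CH2:3])C[Si](C)(C)C`, which bears C3, C4, C7 and C8, and partner B is `[CH:1]#[C:2]C#N`, which bears C1 and C2.

Let us read the drawing. C7 joins C1 and C3 joins C2, so the two new bonds close a ring of six atoms. C4-C8 gains double-bond character, while C7-C4 and C8-C3 each drop to a single bond. Between C1 and C2 the drawing goes from a triple to a double bond. The cyano group stays on C2, and the trimethylsilylmethyl group stays on C8.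

Now the forecaster's line of thought. The forecaster reasoned that the cyano group would lower the empty orbital of partner B. It reasoned that the silylmethyl group would make partner A richer in electrons. The forecaster argued that the donor on C8 would raise the orbital coefficient at C7 the most (probably a mistake, since that donor should raise it most at C3) and that the acceptor on C2 would put the largest coefficient of the alkyne on C1. From that pairing one would expect C7-C1 to be the shorter contact and C3-C2 the longer one. The forecaster reasoned that the stiff alkyne carbons would cost some barrier height and that the cyano group would compensate for that cost. It then guessed one value for the barrier and one length for each contact. The forecaster concluded that the transition state should be early, given a strongly exothermic change of two pi bonds into two sigma bonds.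

Let us turn to the calculation, and first to the height of the climb. Here the level is ωB97M-V/def2-TZVP//B3LYP-D3(BJ)/def2-SVP in the gas phase, energies are told in electronic energy and a barrier is measured from the separated molecules, save where something else is named. The barrier in electronic energy above the separated molecules in the gas phase, always with the saddle point and the minima on both sides as optimised at B3LYP-D3(BJ)/def2-SVP, comes to 11.3 kcal/mol at B3LYP-D3(BJ)/def2-SVP, 9.8 kcal/mol at B3LYP-D3(BJ)/6-31G(d), 18.1 kcal/mol at M06-2X/def2-TZVP, 15.8 kcal/mol at ωB97X-D/def2-SVP and 18.3 kcal/mol at ωB97M-V/def2-TZVP. The blind forecast of 18.0 kcal/mol for the barrier in electronic energy above the separated molecules at ωB97M-V/def2-TZVP//B3LYP-D3(BJ)/def2-SVP in the gas phase lies 0.3 kcal/mol under the calculated value and counts as a hit. For the overall step, the calculation arrives at a -69.4 kcal/mol reaction energy at ωB97M-V/def2-TZVP//B3LYP-D3(BJ)/def2-SVP in the gas phase, in electronic energy, between the separate, relaxed molecules of the two sides.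

Next we split the climb into its parts. The 14.8 kcal/mol of electronic energy to distort partner A, the 11.2 kcal/mol of electronic energy to distort partner B and the electronic interaction energy of -14.7 kcal/mol between them add up to the barrier of 11.3 kcal/mol in electronic energy above the separated molecules at B3LYP-D3(BJ)/def2-SVP in the gas phase. The electronic distortion energy of partner A at B3LYP-D3(BJ)/def2-SVP in the gas phase, 14.8 kcal/mol, is larger than that of partner B, 11.2 kcal/mol. Then we look at the frontier orbitals of the two molecules. The gap from the HOMO of partner A to the LUMO of partner B at B3LYP-D3(BJ)/def2-SVP, 4.4 eV, is smaller than the gap from the HOMO of partner B to the LUMO of partner A at B3LYP-D3(BJ)/def2-SVP, 7.8 eV.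

What does the saddle point look like? The reacting atoms form a ring of six atoms there. The optimised structure has a single imaginary frequency of 433i cm-1, and the path has a single stage. Take the contact between C7 and C1, where the structure shows a C7-C1 distance of 2.12 Å at the transition state. The forecast of 2.15 Å for C7-C1 is 0.03 Å longer than the calculated value and counts as a hit. The second contact comes out as a C3-C2 distance of 2.56 Å. The forecast of 2.40 Å for C3-C2 is 0.16 Å shorter than the calculated value. At the product end of the path we find a C7-C1 distance of 1.50 Å at the product end of the path and a C3-C2 distance of 1.51 Å.

Lengths alone leave us wanting a second measure, so we bring in bond orders. Charges are IAO charges and bond orders are Wiberg bond orders in the IAO basis, at B3LYP-D3(BJ)/def2-SVP. The bond order of C7-C1 at the transition state, 0.37, is larger than that of C3-C2, 0.19. Within partner A, the saddle point has a bond order of 1.54 for C7-C4 at the transition state, a bond order of 1.60 for C8-C3 and a bond order of 1.26 for C4-C8. Within partner B, we read a bond order of 2.38 for C1-C2.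

Where on the path does the saddle point stand? C7-C1 stands at 35% of its change in bond order, and C3-C2 stands at 19% of its change in bond order. On average the two forming bonds stand at 27% of their change in bond order. The blind forecast that the transition state would be early holds: the saddle point is early.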